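`CC[C:7](=[O:9])/[CH:2]=[C:6](/C)[O:4][C:5](=O)c1c(F)c(F)c(F)c(F)c1F`

Notes to self on this one. Two bonds are drawn as changing: O9-C5 forms and O4-C5 breaks. The step as drawn is `CC[C:7](=[O:9])/[CH:2]=[C:6](/C)[O:4][C:5](=O)c1c(F)c(F)c(F)c(F)c1F>>CC/[C:7]([O:9][C:5](=O)c1c(F)c(F)c(F)c(F)c1F)=[CH:2]/[C:6](C)=[O:4]`.

The step drawn here, read from left to right, is a 1,5-shift of an acyl group between the two oxygens of an enol ester of a 1,3-dicarbonyl compound.

Reading the left side: C5 is the carbonyl carbon of the pentafluorobenzoyl group, and it is bonded to O4. O4 is bonded to C6, which carries a methyl group and is double-bonded to C2. C2 is bonded to C7, the ketone carbon, which carries an ethyl group and has O9 as its carbonyl oxygen. So O4, C6, C2, C7 and O9 make a chain of five atoms, and C5 goes from one end of that chain to the other. The aryl ring and the unlabelled carbonyl oxygen stay on C5 in both drawings, so the acyl group travels whole.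

Reading the right side: the ester oxygen is now O9, on the carbon with the ethyl group, and the ketone is at C6, next to the methyl group. In the drawing, C7-C2 rises to a double bond, C6-O4 rises to a double bond, O9-C7 drops to a single bond and C2-C6 drops to a single bond.

Conventions for these notes: what follows is electronic energy at B3LYP-D3(BJ)/def2-SVP in the gas phase wherever nothing else is named, with each barrier counted from the minimum at the reactant end of the path. Also, by bond order is meant the Wiberg bond order in the IAO basis, by charge the IAO charge.

Start with C5 and its two oxygens, O9 and O4. 24% into the stretch of the path in which the bonds change, the electronic energy at B3LYP-D3(BJ)/def2-SVP in the gas phase stands at 6.6 kcal/mol above the minimum at the reactant end of the path; O9-C5 is 2.10 Å long (bond order 0.15), O4-C5 is 1.43 Å long (0.86).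

Where does the transition state lie? The transition state lies at 51% of the stretch of the path in which the bonds change.

What kind of transition state is that? Judged by how far the bond changes have come, the transition state is central.

What do the two bonds to C5 look like at that saddle point? 51% into the stretch of the path in which the bonds change, the electronic energy at B3LYP-D3(BJ)/def2-SVP in the gas phase stands at 12.9 kcal/mol above the minimum at the reactant end of the path; O9-C5 is 1.68 Å long (bond order 0.52), O4-C5 is 1.68 Å long (0.53).

How high is the barrier? The calculation gives a 12.9 kcal/mol barrier in electronic energy above the minimum at the reactant end of the path at B3LYP-D3(BJ)/def2-SVP in the gas phase. The same saddle point carries a 13.8 kcal/mol barrier in electronic energy above the minimum at the reactant end of the path at ωB97M-V/def2-TZVP//B3LYP-D3(BJ)/def2-SVP in the gas phase.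

Do O9-C5 and O4-C5 change one after the other, or together? Along the path O9-C5 and O4-C5 change together. As for the overall profile, the path has a single stage.

Past the saddle point, O9-C5 and O4-C5 are the bonds to read again. 75% into the stretch of the path in which the bonds change, the electronic energy at B3LYP-D3(BJ)/def2-SVP in the gas phase stands at 7.0 kcal/mol above the minimum at the reactant end of the path; O9-C5 is 1.44 Å long (bond order 0.84), O4-C5 is 2.06 Å long (0.17). At 75% of that stretch the path is not yet at its end: the energy there lies 6.4 kcal/mol above the minimum at the product end of the path. The step comes with a 0.6 kcal/mol reaction energy in electronic energy between the minima at the two ends of the path at B3LYP-D3(BJ)/def2-SVP in the gas phase.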